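`CNC(=O)[C:3](/[CH:9]=[CH:1]/COC[CH:8]=[CH2:2])=[CH2:7]`

The reacting carbons can be read directly from the drawing. C3 carries the amide group, whose nitrogen bears a methyl group, and C3 is double-bonded to the methylene carbon C7. Its other neighbour, C9, is double-bonded to C1. C1 carries the tether, made of a methylene, the ether oxygen and a second methylene, and this tether ends at C8. C8 is double-bonded to the terminal methylene carbon C2. The step as drawn is `CNC(=O)[C:3](/[CH:9]=[CH:1]/COC[CH:8]=[CH2:2])=[CH2:7]>>CNC(=O)[C:3]1=[CH:9][C@@H:1]2COC[C@H:8]2[CH2:2][CH2:7]1`. The step drawn here, read from left to right, is an intramolecular Diels-Alder reaction.

Two bonds form, C1-C8 and C7-C2. C9-C3 rises to a double bond, while C1-C9, C3-C7 and C8-C2 each drop to a single bond. The product as drawn holds a six-membered carbocycle fused to a five-membered ring that contains the ether oxygen. The path discussed here runs through a trans transition state.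

The forecaster reasoned that the tether would hold C1 and C8 close together from the outset. It expected C1-C8 to run ahead of C7-C2 for that reason. The forecaster argued that an unactivated terminal alkene and the trans mode would push the barrier upward. It expected both bonds to form in one event, with no hidden intermediate along the way. It also guessed that the transition state would lie centrally.

Here the level is B3LYP-D3(BJ)/def2-SVP in the gas phase, energies are told in electronic energy and a barrier is measured from the minimum at the reactant end of the path, save where something else is named. The bond orders are of Wiberg's kind, in the IAO basis and the charges are IAO charges.

The atoms to watch along the path are C1 and C8 on one side, C7 and C2 on the other. Once 27% of the stretch of the path in which the bonds change lies behind, the electronic energy at B3LYP-D3(BJ)/def2-SVP in the gas phase has come to 15.1 kcal/mol above the minimum at the reactant end of the path; C1-C8 measures 2.44 Å (bond order 0.13), C7-C2 measures 2.51 Å (0.15).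

Where does the transition state lie? 45% of the stretch of the path in which the bonds change lies before the transition state. The blind forecast that the transition state would be central does not hold: judged by how far the bond changes have come at the transition state, 32% on average (under 40% early, over 60% late), the transition state is early; the per cent of the stretch says where it lies on the way, which is another measure.

How high is the climb? The calculation gives a barrier of 22.6 kcal/mol at ωB97M-V/def2-TZVP//B3LYP-D3(BJ)/def2-SVP in the gas phase, in electronic energy, above the minimum at the reactant end of the path. Beside it stands a barrier of 17.7 kcal/mol at B3LYP-D3(BJ)/def2-SVP in the gas phase, in electronic energy, above the minimum at the reactant end of the path. The blind forecast of 26.0 kcal/mol for the barrier in electronic energy above the minimum at the reactant end of the path at B3LYP-D3(BJ)/def2-SVP in the gas phase was 8.3 kcal/mol too high.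

Do C1-C8 and C7-C2 change one after the other? The blind forecast that C1-C8 would change before C7-C2 along the path does not hold: along the path C7-C2 and C1-C8 change together. At the transition state, C7-C2 and C1-C8 are about equally far along. C1-C8 is half changed at 58% of the stretch of the path in which the bonds change, and C7-C2 is half changed at 54% of that stretch.

How many stages does the path pass through? The blind forecast that the path would run in one stage holds: along the path the bonds change in one stage.

The same pairs, C1 with C8 and C7 with C2, are the ones to read again at a second point. Once 74% of the stretch of the path in which the bonds change lies behind, the electronic energy at B3LYP-D3(BJ)/def2-SVP in the gas phase has come to 1.2 kcal/mol above the minimum at the reactant end of the path; C1-C8 measures 1.93 Å (bond order 0.72), C7-C2 measures 1.92 Å (0.81). At 74% of that stretch the path is not yet at its end: the energy there lies 38.5 kcal/mol above the minimum at the product end of the path. The step carries a reaction energy of -37.3 kcal/mol at B3LYP-D3(BJ)/def2-SVP in the gas phase, in electronic energy, between the minima at the two ends of the path.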